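What could a forecaster know before any calculation? It could see the structures, the bonds that change, the level and the medium. What it could not see was any number from the calculation. The reaction as drawn is `C/[N+:3]([CH2-:7])=[CH:8]/[C:10](C)=[O:4].c1cc([C:1]#[CH:6])co1>>C[N:3]1[CH2:7][C:1](c2ccoc2)=[CH:6][C@@H:8]1[C:10](C)=[O:4]`. As drawn, from left to right, this step is a 1,3-dipolar cycloaddition of an azomethine ylide to an alkyne. Partner A is `[CH2-:7]/[N+:3](C)=[CH:8]\[C:10](C)=[O:4]`, which bears N3, O4, C7, C8 and C10, and partner B is `[CH:6]#[C:1]c1ccoc1`, which bears C1 and C6.

Partner A carries a methyl group on N3, and N3 stands between the methylene end C7 and C8, which bears the acetyl group of C10 and O4. In partner B, C1 bears the furan ring and C6 is the terminal carbon of the triple bond. Two bonds form, C7-C1 and C8-C6. The product holds a five-membered ring with one nitrogen atom and one carbon-carbon double bond.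

The forecaster reasoned that C7 should be the more nucleophilic end of partner A. The forecaster thought that conjugation with the acetyl group would damp C8 by drawing charge toward O4. It expected the furan ring to push density toward C6 and to leave C1 relatively electron-poor. From this pairing one would expect C7-C1 to be noticeably shorter than C8-C6 at the transition state. The forecaster expected both bonds to be still long there. The forecaster reasoned that a step forming two sigma bonds should release a great deal of energy and that its transition state should come early. The forecaster thought that a high-lying dipole and an alkyne activated by its aryl group should react readily.

A sceptic needs the geometry of the saddle point to begin with. How far apart are the reacting carbons? The optimised structure has a C7-C1 distance of 2.34 Å at the transition state, and the forecast of 2.22 Å for C7-C1 was 0.12 Å too short, which counts as a hit. The other pair of carbons stands at a C8-C6 distance of 2.41 Å, and the forecast of 2.45 Å for C8-C6 was 0.04 Å too long, which counts as a hit. How do the two compare with each other? C7-C1 at the transition state, 2.34 Å, is shorter than C8-C6, 2.41 Å. For scale, the finished ring has a C8-C6 distance of 1.51 Å at the product end of the path and a C7-C1 distance of 1.51 Å.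

Is this structure a saddle point on one continuous path? The path runs in one stage, and the structure has a single imaginary frequency of 363i cm-1. Which carbons carry the motion across it? Of the stretching of the two forming bonds in the imaginary mode, C8-C6 makes up 36%.

A distance leaves the amount of bonding open, so a second measure is needed. Here the charges are IAO charges and the bond orders are of Wiberg's kind, in the IAO basis, at B3LYP-D3(BJ)/def2-SVP. The bond order of C8-C6 at the transition state, 0.24, and that of C7-C1, 0.26, are about the same. The bonds of partner A also have to be inspected, and the saddle point shows C8-C10 with a bond order of 1.15 at the transition state, C7-N3 with a bond order of 1.40 and C10-O4 with a bond order of 1.70. The alkyne carbons show C6-C1 with a bond order of 2.50. How far along is the bond making as a whole? C7-C1 and C8-C6 are about equally far along at the transition state, and the two forming bonds have made 25% of their change in bond order on average at the transition state. The blind forecast that the transition state would be early holds: the transition state is early.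

That leaves the energy. Throughout, energies are given in enthalpy at ωB97M-V/def2-TZVP//B3LYP-D3(BJ)/def2-SVP in the gas phase and a barrier is counted from the complex of the two partners, unless something else is named. Which frontier orbitals stand closest? The gap from the HOMO of partner A to the LUMO of partner B at B3LYP-D3(BJ)/def2-SVP, 4.7 eV, is smaller than the gap from the HOMO of partner B to the LUMO of partner A at B3LYP-D3(BJ)/def2-SVP, 5.1 eV. What does it cost to bring each partner into its saddle-point shape? The electronic distortion energy of partner A at B3LYP-D3(BJ)/def2-SVP in the gas phase, 9.5 kcal/mol, and that of partner B, 10.2 kcal/mol, are about the same. Against this cost stands an electronic interaction energy of -15.6 kcal/mol between the two distorted partners at the transition state at B3LYP-D3(BJ)/def2-SVP in the gas phase.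

How much energy does the whole step release? The calculation has a -60.6 kcal/mol reaction energy at ωB97M-V/def2-TZVP//B3LYP-D3(BJ)/def2-SVP in the gas phase, in enthalpy, between the minima at the two ends of the path.

How high is the climb? Counted from the separated molecules, there is a 4.0 kcal/mol barrier at B3LYP-D3(BJ)/def2-SVP in the gas phase, in electronic energy, above the separated molecules. The figure for the question asked is a 12.3 kcal/mol barrier at ωB97M-V/def2-TZVP//B3LYP-D3(BJ)/def2-SVP in the gas phase, in enthalpy, above the complex of the two partners, and the blind forecast of 13.5 kcal/mol for the barrier in enthalpy above the complex of the two partners at ωB97M-V/def2-TZVP//B3LYP-D3(BJ)/def2-SVP in the gas phase was 1.2 kcal/mol too high, which counts as a hit.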